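The bonds to be made and broken in this step are named by the atom labels of `[O:2]=[CH2:9].NO[NH:3][CH3:4]>>NO[NH:3][CH2:9][O:2][CH3:4]`: C9-N3 and C4-O2 form, and C4-N3 breaks. By its class are meant the steps of two public data sets, computed anew, that share its pattern of bonds formed, broken and changed in order between the same elements.

One molecule is formaldehyde, `[CH2:9]=[O:2]`: its carbon C9 bears two hydrogens and is doubly bonded to its oxygen O2, and nothing else stands on either atom. The other is `[CH3:4][NH:3]ON`, an open chain of four heavy atoms with no formal charge. Its end carbon C4 belongs to a methyl group joined to N3. N3 carries one hydrogen and, as its third neighbour, an unlabelled oxygen, and that oxygen is bonded in turn to a terminal amino group. This oxygen and the amino group stand outside the reacting atoms, and their bonds are drawn alike on both sides of the arrow.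

The methyl group changes its partner: C4 keeps its three hydrogens, and its one bond to a heavy atom runs to N3 on the left of the arrow and to O2 on the right. N3 exchanges C4 for C9 as a neighbour. The double bond of formaldehyde is given up as well: C9-O2 drops to a single bond. All of these changes belong to the same step, and at the saddle point the reacting atoms C9, N3, C4 and O2 form a ring of four atoms.

What is new in the product, `[CH3:4][O:2][CH2:9][NH:3]ON`, is a methylene carbon C9 between N3 and O2, with O2 now bearing the methyl group.

The geometries come from B3LYP-D3(BJ)/def2-SVP; the barriers, electronic energies in the gas phase, count from the separated molecules. 60.3 kcal/mol at B3LYP/def2-SVP, 57.1 kcal/mol at B3LYP-D3(BJ)/def2-SVP: this step's barrier moves by -3.2 kcal/mol between the two. The 121 steps of its class computed alike show -5.4 kcal/mol in the median for that change, eight of ten between -7.3 kcal/mol and -4.1 kcal/mol: this step lies over the upper end of that span. The barrier at B3LYP/def2-SVP with the class's median added came within 1.9 kcal/mol of the barrier at B3LYP-D3(BJ)/def2-SVP in eight of ten or more of these steps: allow for as much on a next step of the class. For this step the sum did not come within the allowance: 54.9 kcal/mol, 2.2 kcal/mol from its barrier at B3LYP-D3(BJ)/def2-SVP; taken as it is, the barrier at B3LYP/def2-SVP misses that at B3LYP-D3(BJ)/def2-SVP by 3.2 kcal/mol; this step is itself among the 121 steps counted.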